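Two bonds have to break in `COC(=O)[C@:7]12[C@@H](C=O)C[C@H:2]([CH:3]=[CH:5]1)[O:1][C:6]2=O>>COC(=O)[C:7]1=[CH:5][CH:3]=[CH:2]C[C@@H]1C=O.O=[C:6]=[O:1]`: C7-C6 and C2-O1. The step drawn here, read from left to right, is a retro-Diels-Alder loss of carbon dioxide from the bicyclic adduct of a 2-pyrone and an alkene. The reactant is a bicycle with C7 and C2 as its bridgeheads, and three bridges of two atoms each run between them. One bridge is C5 and C3, joined by a carbon-carbon double bond. Another is the cyclic ester link of C6 and O1. The third is a saturated pair: a carbon bearing the aldehyde group, attached to C7, and a methylene carbon, attached to C2. C7 carries the methyl ester group and bears no hydrogen. C6 carries a carbonyl oxygen as well as O1. C2, C3 and C5 bear one hydrogen each. One product is `COC(=O)[C:7]1=[CH:5][CH:3]=[CH:2]C[C@@H]1C=O`, a six-membered carbon ring. The other product is `O=[C:6]=[O:1]`, carbon dioxide, built from C6, O1 and the carbonyl oxygen of C6. No new bond links atoms that are apart in the reactant. C7-C5 rises to a double bond. C3-C2 rises to a double bond as well, and C5-C3 drops to a single bond. In the small product, O1-C6 rises to a double bond. The two reaction energies told here are taken between the separate, relaxed molecules of the two sides, as the product side's energy less the reactant side's; the level is B3LYP-D3(BJ)/def2-SVP in the gas phase, for geometries and harmonic frequencies too; throughout this class one molecule becomes two. This step's reaction energy is -11.8 kcal/mol in electronic energy and -14.9 kcal/mol with zero-point energy: a correction of -3.1 kcal/mol. Zero-point energy is what vibrations hold even at absolute zero; two molecules made from one have fewer vibrations together than the one had. Across all classes, over 8,144 computed steps in which one molecule becomes two (none larger than 24 non-hydrogen atoms), -3.8 kcal/mol is the median correction, and from -5.0 kcal/mol to -2.4 kcal/mol lie four in five; for any such step of a class not counted here: take 3.8 kcal/mol off its electronic reaction energy; margin 1.4 kcal/mol. In this class by itself 384 steps are counted: a median correction of -3.6 kcal/mol, with four in five from -3.8 kcal/mol to -3.1 kcal/mol; this step's own correction lies at the upper end of that range. On a further step of the class the estimate of the reaction energy with zero-point energy is its electronic reaction energy less 3.6 kcal/mol, give or take 0.5 kcal/mol (how far that range reaches from its median); it is the correction's spread that the margin measures: how accurate the reaction energy is at this level is another matter. On this step, by the count of molecules alone, -11.8 kcal/mol less 3.8 kcal/mol gives -15.6 kcal/mol, 0.7 kcal/mol from the computed -14.9 kcal/mol: inside the count's margin of 1.4 kcal/mol. By the class's median, -11.8 kcal/mol less 3.6 kcal/mol, the estimate for this step is -15.4 kcal/mol: a gap of 0.5 kcal/mol to the computed -14.9 kcal/mol, inside the class's margin of 0.5 kcal/mol; on this step the class's rule is the closer of the two.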